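The groups at the reacting atoms can be read off the drawing, `Fc1c(F)c(F)c([N:3]=[N+:8]=[N-:7])c(F)c1F.C[C:1](C)=[CH:4][N+](=O)[O-]>>C[C:1]1(C)[N:7]=[N:8][N:3](c2c(F)c(F)c(F)c(F)c2F)[C@H:4]1[N+](=O)[O-]`. N3 and N7 are the two ends of the azide chain, with N8 between them. N3 bears the pentafluorophenyl ring, and N7 bears no substituent. C1 bears two methyl groups, while C4 bears one hydrogen and the nitro group. Two bonds form, N3-C4 and N7-C1, and they close a five-membered ring. C4-C1 drops to a single bond, and so does N3-N8.

As drawn, from left to right, this step is a 1,3-dipolar cycloaddition of an azide to an alkene.

The forecaster mistakenly judged the pairing of N7 with C1 electronically favourable, though the electrophilic C1 pairs better with N3, the nucleophilic end of the azide. The forecaster argued that the pentafluorophenyl ring would weaken the azide as a donor toward an alkene already poor in electrons. The two methyl groups on C1 should hinder the approach of N7. These mismatches should push the barrier upward. The forecaster expected a clearly negative reaction energy because two pi bonds would give way to two sigma bonds. Lost conjugation at the nitro group and at the aryl ring should trim that release below that of a simple alkene. The adjacent methyl and nitro groups should cost further energy in the product ring.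

For the numbers that follow, unless something else is named, an energy here is an electronic energy at ωB97M-V/def2-TZVP on geometries from B3LYP-D3(BJ)/def2-SVP in the gas phase and a barrier is counted from the separated molecules. On that count the calculation places the saddle point at a barrier of 18.4 kcal/mol in electronic energy above the separated molecules at ωB97M-V/def2-TZVP//B3LYP-D3(BJ)/def2-SVP in the gas phase. The blind forecast of 23.0 kcal/mol for the barrier in electronic energy above the separated molecules at ωB97M-V/def2-TZVP//B3LYP-D3(BJ)/def2-SVP in the gas phase came out 4.6 kcal/mol too high.

The bare electronic energy is only the first kind of energy to consider. Zero-point energy is the vibrational energy that every molecule keeps even at absolute zero. With that term the step has a barrier of 19.7 kcal/mol in electronic energy with zero-point energy above the separated molecules at ωB97M-V/def2-TZVP//B3LYP-D3(BJ)/def2-SVP in the gas phase. The enthalpy scale gives a barrier of 19.0 kcal/mol in enthalpy above the separated molecules at ωB97M-V/def2-TZVP//B3LYP-D3(BJ)/def2-SVP in the gas phase. Free energy brings a barrier of 33.7 kcal/mol in free energy (harmonic, 1 atm) above the separated molecules at ωB97M-V/def2-TZVP//B3LYP-D3(BJ)/def2-SVP in the gas phase. The Grimme treatment of the low modes gives a barrier of 34.6 kcal/mol in free energy (low modes after Grimme, 1 atm) above the separated molecules at ωB97M-V/def2-TZVP//B3LYP-D3(BJ)/def2-SVP in the gas phase. A change of standard state then leads to a barrier of 31.8 kcal/mol in free energy (harmonic, 1 M) above the separated molecules at ωB97M-V/def2-TZVP//B3LYP-D3(BJ)/def2-SVP in the gas phase. With the Grimme treatment, the same standard state gives a barrier of 32.7 kcal/mol in free energy (low modes after Grimme, 1 M) above the separated molecules at ωB97M-V/def2-TZVP//B3LYP-D3(BJ)/def2-SVP in the gas phase.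

Every value so far starts from the separated molecules. The two partners also meet in a complex at the reactant end of the path, and that minimum offers a second zero. Counted from it, the saddle point stands at a barrier of 26.3 kcal/mol in electronic energy above the complex of the two partners at ωB97M-V/def2-TZVP//B3LYP-D3(BJ)/def2-SVP in the gas phase. The same zero gives a barrier of 28.6 kcal/mol in free energy (low modes after Grimme, 1 M) above the complex of the two partners at ωB97M-V/def2-TZVP//B3LYP-D3(BJ)/def2-SVP in the gas phase.

What remains is where the step leads. The step has a -33.7 kcal/mol reaction energy in electronic energy between the separate, relaxed molecules of the two sides at ωB97M-V/def2-TZVP//B3LYP-D3(BJ)/def2-SVP in the gas phase. The blind forecast of -24.0 kcal/mol for the reaction energy in electronic energy between the separate, relaxed molecules of the two sides at ωB97M-V/def2-TZVP//B3LYP-D3(BJ)/def2-SVP in the gas phase came out 9.7 kcal/mol too high. The path has a -25.8 kcal/mol reaction energy in electronic energy between the minima at the two ends of the path at ωB97M-V/def2-TZVP//B3LYP-D3(BJ)/def2-SVP in the gas phase. It also has a -16.5 kcal/mol reaction energy in electronic energy between the minima at the two ends of the path at B3LYP-D3(BJ)/def2-SVP in the gas phase.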